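Start at the reactant end of the path, where no bond has begun to change and both molecules are still intact. Writing the whole step out with its labels, so I can come back to it: `O=c1o[cH:1][cH:8][cH:7][c:6]1F.O=[N+]([O-])c1ccc([C:4]#[CH:9])cc1>>O=C1O[C@@H:1]2[CH:8]=[CH:7][C@@:6]1(F)[C:4](c1ccc([N+](=O)[O-])cc1)=[CH:9]2`. The step drawn here, read from left to right, is a Diels-Alder reaction of a 2-pyrone with an alkyne.

The pyrone is a six-membered ring of five carbons and one oxygen. Going round it: the carbonyl carbon, the ring oxygen, C1, C8, C7, C6, and back to the carbonyl carbon. C1 carries a hydrogen and is bonded to the ring oxygen. C8 and C7 each carry a hydrogen. C6 carries the fluorine and is bonded to the carbonyl carbon, so this end of the pyrone has no hydrogen on its reacting carbon.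

The other molecule is a terminal alkyne. C9 is the end carbon and carries a hydrogen. C4 is the inner carbon and carries a benzene ring, and that ring has a nitro group para to the alkyne.

Now the connections, reading from the labels. C6-C4 forms. C1-C9 forms. So the carbon with the fluorine meets the carbon with the nitrophenyl group, and the carbon beside the ring oxygen meets the alkyne's end carbon. Those are the two new bonds, and no bond breaks in this step.

The rest of the change is in bonds that stay but alter their order. C6-C7 drops to a single bond. C8-C1 drops to a single bond. C7-C8 rises to a double bond. C4-C9, a triple bond in the alkyne, stands as a double bond in the product.

Then the product, read off as drawn. C1 and C6 are bridgeheads, and both are drawn as stereocentres. C1 is bonded to the ring oxygen, a hydrogen, C8 and C9. C6 is bonded to the fluorine, the carbonyl carbon, C7 and C4. Three bridges of two atoms each join them: the ring oxygen with the carbonyl carbon, C8 with C7, and C9 with C4. The nitrophenyl group stays on C4, right next to the bridgehead with the fluorine, and C9 keeps its hydrogen.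

How far a bond has come means the share that it has made of its change in Wiberg bond order between the path's two ends; energies are electronic, at B3LYP-D3(BJ)/def2-SVP, in the gas phase, counted from the complex of the two partners. The step has a barrier of 22.1 kcal/mol and a reaction energy of -29.0 kcal/mol. At the saddle point C6-C4 measures 2.62 Å (bond order 0.16) and C1-C9 measures 1.97 Å (bond order 0.48). There the two forming bonds have come 32% of their way on the mean; in its class, 157 steps computed alike, the median is 33% and eight of ten lie between 31% and 35%: this step lies at the lower edge of that span, within a point of its end. Halved at the median of their reaction energies, -31.9 kcal/mol, these steps show a median of 32% at the saddle points of the more downhill half and of 34% in the other half: in this class the bonds have come less far at the saddle points of the more downhill steps; this step is of the less downhill half. Three classes, computed alike and ordered by their median reaction energies, each with that median and, behind it, the median of how far the bonds have come at its saddle points: 88 steps of the kind an allylboration of an aldehyde: -35.9 kcal/mol, 38%; this step's own class, 157 steps: -31.9 kcal/mol, 33%; 60 steps of the kind a four-centre elimination of a hydrogen halide: +14.1 kcal/mol, 50%. In this step's class the bonds have come within 2 points of the class's median in eight of ten or more of the steps: so much to allow for on a next step of the class; less far the more downhill that next step is.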